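`O=[C:5]1[CH:3]=[C:1](c2ccccc2)[C@H:8]1c1cccnc1`

We have one bond to break, C5-C8, and the board holds the step as drawn: `O=[C:5]1[CH:3]=[C:1](c2ccccc2)[C@H:8]1c1cccnc1>>O=[C:5]=[CH:3]/[C:1](c1ccccc1)=[CH:8]/c1cccnc1`. No pair of atoms that stands apart on the left is joined on the right. What the drawing does show is a reshuffling along the carbon atoms: C5-C3 rises to a double bond, C1-C8 rises to a double bond, and C3-C1 drops to a single bond. On the left, C5, C3, C1 and C8 make a ring of four atoms, with the carbonyl oxygen on C5, the phenyl group on C1 and the pyridine ring on C8. On the right that ring is open, and C5 carries a double bond on each side. As drawn, from left to right, this step is an electrocyclic ring opening of a cyclobutenone to a vinylketene.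

We locate the saddle point and the minima on both sides at B3LYP-D3(BJ)/def2-SVP, and every other level we take up here is a single point on those geometries. So two questions go on the board. How high is the barrier on this path? And how far does that number differ from level to level?

Energies are given in electronic energy at B3LYP-D3(BJ)/def2-SVP in the gas phase, unless something else is named, and a barrier is counted from the minimum at the reactant end of the path. From the reactant to the saddle point we have a barrier in electronic energy above the minimum at the reactant end of the path at B3LYP-D3(BJ)/def2-SVP in the gas phase that comes to 20.0 kcal/mol. Across the whole step we write down a reaction energy of 0.3 kcal/mol in electronic energy between the minima at the two ends of the path at B3LYP-D3(BJ)/def2-SVP in the gas phase.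

Now we keep the basis set and exchange the functional. Here the calculation finds a barrier in electronic energy above the minimum at the reactant end of the path at ωB97X-D/def2-SVP//B3LYP-D3(BJ)/def2-SVP in the gas phase that comes to 26.0 kcal/mol. The step as a whole comes to a reaction energy of 4.7 kcal/mol in electronic energy between the minima at the two ends of the path at ωB97X-D/def2-SVP//B3LYP-D3(BJ)/def2-SVP in the gas phase. In electronic energy in the gas phase, the change from B3LYP-D3(BJ)/def2-SVP to ωB97X-D/def2-SVP//B3LYP-D3(BJ)/def2-SVP raises the barrier, counted from the minimum at the reactant end of the path, by 6.0 kcal/mol.

Next we hold on to that functional and take another basis set. The step now meets a barrier in electronic energy above the minimum at the reactant end of the path at ωB97X-D/6-311+G(d,p)//B3LYP-D3(BJ)/def2-SVP in the gas phase that comes to 25.2 kcal/mol. Its balance between the two ends is a reaction energy of 3.5 kcal/mol in electronic energy between the minima at the two ends of the path at ωB97X-D/6-311+G(d,p)//B3LYP-D3(BJ)/def2-SVP in the gas phase. In electronic energy in the gas phase, the change from B3LYP-D3(BJ)/def2-SVP to ωB97X-D/6-311+G(d,p)//B3LYP-D3(BJ)/def2-SVP raises the barrier, counted from the minimum at the reactant end of the path, by 5.2 kcal/mol.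

With that basis set in place we turn to a different functional. On the board goes a barrier in electronic energy above the minimum at the reactant end of the path at M06-2X/6-311+G(d,p)//B3LYP-D3(BJ)/def2-SVP in the gas phase that comes to 23.3 kcal/mol. Beside it we put a reaction energy of 0.6 kcal/mol in electronic energy between the minima at the two ends of the path at M06-2X/6-311+G(d,p)//B3LYP-D3(BJ)/def2-SVP in the gas phase. In electronic energy in the gas phase, the change from B3LYP-D3(BJ)/def2-SVP to M06-2X/6-311+G(d,p)//B3LYP-D3(BJ)/def2-SVP raises the barrier, counted from the minimum at the reactant end of the path, by 3.3 kcal/mol.

That leaves one last pairing of functional and basis set, both of them new to the board. The calculation puts up a barrier in electronic energy above the minimum at the reactant end of the path at ωB97M-V/def2-TZVP//B3LYP-D3(BJ)/def2-SVP in the gas phase that comes to 24.5 kcal/mol. For the whole step we note a reaction energy of 2.3 kcal/mol in electronic energy between the minima at the two ends of the path at ωB97M-V/def2-TZVP//B3LYP-D3(BJ)/def2-SVP in the gas phase. In electronic energy in the gas phase, the change from B3LYP-D3(BJ)/def2-SVP to ωB97M-V/def2-TZVP//B3LYP-D3(BJ)/def2-SVP raises the barrier, counted from the minimum at the reactant end of the path, by 4.5 kcal/mol.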